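Two bonds have to be broken in `Cl[C:6]1=[CH:4][CH2:3][N:2]=[N:1][C@@H:5]1c1ccccc1>>Cl/[C:6]([CH:4]=[CH2:3])=[CH:5]/c1ccccc1.[N:2]#[N:1]`: C3-N2 and C5-N1, the two ring bonds that tie the nitrogen pair to carbon. No bond has to be made between atoms that were apart. The step drawn here, read from left to right, is a retro-Diels-Alder loss of dinitrogen from a 3,6-dihydropyridazine to a diene.

The reactant `Cl[C:6]1=[CH:4][CH2:3][N:2]=[N:1][C@@H:5]1c1ccccc1` is a six-membered ring of two nitrogen atoms and four carbon atoms, running N1, N2, C3, C4, C6, C5 and back to N1. It holds two double bonds, N1-N2 and C4-C6, and one saturated carbon on each side of the nitrogen pair. C3 is a methylene carbon, bonded to N2 and C4. C5 bears one hydrogen and the phenyl group, is bonded to N1 and C6, and is the stereocentre of the ring. C4 bears one hydrogen, and C6 bears the chlorine atom. The two substituents thus stand on neighbouring ring carbons, and the C3 and C4 side of the ring bears hydrogen alone. The two bonds that break are unlike as drawn: C3-N2 ends at a methylene carbon, C5-N1 at the carbon that bears the phenyl group.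

Four other bonds change their order. C3-C4 rises to a double bond, C6-C5 rises to a double bond, and C4-C6 drops to a single bond. N1-N2 rises to a triple bond, and the nitrogen pair leaves as dinitrogen, `N#N`. The ring is gone: `[CH2:3]=[CH:4]/[C:6](Cl)=[CH:5]\c1ccccc1` is an open chain in which C3 is a terminal methylene, and chlorine and the phenyl group stand trans across C6-C5 as drawn.

Geometries from B3LYP-D3(BJ)/def2-SVP; on them electronic energies in the gas phase, barriers from the reactant at its lowest located minimum. This step's barrier is 9.4 kcal/mol at B3LYP-D3(BJ)/def2-SVP and 7.9 kcal/mol at B3LYP-D3(BJ)/def2-TZVP: it moves by -1.5 kcal/mol. Eight of ten of the 326 steps of its class computed alike show a move between -2.0 kcal/mol and -1.2 kcal/mol, with a median of -1.7 kcal/mol: this step lies inside that span. What to allow for on a next step of this class computed alike: 0.5 kcal/mol around the barrier at B3LYP-D3(BJ)/def2-SVP with the class's median added, as in eight of ten or more of these steps. Held against this step: the sum, 7.7 kcal/mol, lies 0.2 kcal/mol from the barrier at B3LYP-D3(BJ)/def2-TZVP, 7.9 kcal/mol: inside the allowance.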